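`[CH:8]#[N+:3][NH-:2].CC[C:1](C(=O)OC)=[CH2:7]`

Which bonds have to be made and which broken? Keep your eye on C8-C1 and N2-C7 as you read the drawing: `[CH:8]#[N+:3][NH-:2].CC[C:1](C(=O)OC)=[CH2:7]>>CC[C@@:1]1(C(=O)OC)[CH:8]=[N:3][NH:2][CH2:7]1`. The step drawn here, read from left to right, is a 1,3-dipolar cycloaddition of a nitrile imine to an alkene. What do you have on the left? Two molecules. The nitrile imine is a chain of three atoms: C8 carries one hydrogen and is drawn with a triple bond to N3, N3 bears a formal plus charge, and N2 bears a formal minus charge and one hydrogen. The alkene has its double bond between C1 and C7; C7 is a methylene end, and C1 carries an ethyl group and a methyl ester group. And on the right? One molecule, with a five-membered ring of C1, C8, N3, N2 and C7 and no formal charges. Which bonds are new? C8-C1 forms, joining the carbon end of the chain to the alkene carbon with the two groups, and N2-C7 forms, joining the nitrogen end to the methylene end. What is gone? No pair of bonded atoms comes apart in the drawing. C1-C7 drops to a single bond, and C8-N3 is drawn double on the right. You will also see C1 drawn as a stereocentre with one configuration.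

Both levels are run on one set of geometries, from B3LYP-D3(BJ)/def2-SVP; the energies are electronic, in the gas phase; reaction energies are differences between the separate, relaxed molecules of the two sides. This step's reaction energy reads -60.2 kcal/mol at B3LYP-D3(BJ)/def2-SVP and -54.1 kcal/mol at B3LYP-D3(BJ)/def2-TZVP: a shift of +6.1 kcal/mol. Within the class, over 323 counted steps, shifts run from +5.8 kcal/mol to +9.1 kcal/mol in eight cases of ten, with a median of +6.8 kcal/mol; this step, one of those counted, lies inside that span. For a further step of this class, the reaction energy at B3LYP-D3(BJ)/def2-TZVP is estimated as the one at B3LYP-D3(BJ)/def2-SVP plus 6.8 kcal/mol, allowing 2.3 kcal/mol (how far the span above reaches from its median); it is the shift's spread that the margin measures: how near either level comes to the true value is another matter. Applied to this step, the rule turns -60.2 kcal/mol into -53.4 kcal/mol (plus 6.8 kcal/mol); the calculation at B3LYP-D3(BJ)/def2-TZVP has -54.1 kcal/mol, a gap of 0.7 kcal/mol, inside the margin. B3LYP-D3(BJ)/def2-TZVP puts this step's reaction energy too high: on the same geometries ωB97M-V/def2-TZVP gives -65.9 kcal/mol.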